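Take the bonds that have to be made and broken in `FC(F)[C:6](CCC/[CH:5]=[CH:4]/[CH:3]=[CH2:7])=[CH2:8]>>FC(F)[C@@:6]12CCC[C@@H:5]1[CH:4]=[CH:3][CH2:7][CH2:8]2`: C7-C8 and C5-C6 are the two new bonds, and no pair of bonded atoms comes apart. C7-C3, C4-C5 and C8-C6 each drop to a single bond, and C3-C4 rises to a double bond. What do you get from that? C5, C4, C3, C7, C8 and C6 close a six-membered ring, and the three methylene groups between C5 and C6 close a five-membered ring, with the difluoromethyl group on C6. The step drawn here, read from left to right, is an intramolecular Diels-Alder reaction.

Where was the geometry found? The saddle point and the minima on both sides were optimised at B3LYP-D3(BJ)/def2-SVP, and every other level you meet today is a single point on those geometries. That saddle point is cis: where the two rings meet, the ring fusion is cis. Two questions are open for you now. How high is the barrier at the geometry's own level, and how far does the number differ from level to level?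

Here the level is B3LYP-D3(BJ)/def2-SVP in the gas phase, energies are told in electronic energy and a barrier is measured from the reactant at its lowest located minimum, save where something else is named. On the way to the saddle point you face a barrier that comes to 22.4 kcal/mol in electronic energy above the reactant at its lowest located minimum at B3LYP-D3(BJ)/def2-SVP in the gas phase. The step as a whole comes with a reaction energy of -36.4 kcal/mol in electronic energy between the reactant and the product, each at its lowest located minimum at B3LYP-D3(BJ)/def2-SVP in the gas phase.

What happens when you keep the structures and change the level? Begin with the single point that gives a barrier that comes to 28.2 kcal/mol in electronic energy above the reactant at its lowest located minimum at B3LYP/def2-SVP//B3LYP-D3(BJ)/def2-SVP in the gas phase, alongside a reaction energy of -31.5 kcal/mol in electronic energy between the reactant and the product, each at its lowest located minimum at B3LYP/def2-SVP//B3LYP-D3(BJ)/def2-SVP in the gas phase. How big is the shift? Set against B3LYP-D3(BJ)/def2-SVP, B3LYP/def2-SVP//B3LYP-D3(BJ)/def2-SVP raises the barrier, counted from the reactant at its lowest located minimum, by 5.8 kcal/mol; both barriers are in electronic energy in the gas phase.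

Now change the basis set of that level, and you have a barrier that comes to 28.0 kcal/mol in electronic energy above the reactant at its lowest located minimum at B3LYP/6-31G(d)//B3LYP-D3(BJ)/def2-SVP in the gas phase, paired with a reaction energy of -31.7 kcal/mol in electronic energy between the reactant and the product, each at its lowest located minimum at B3LYP/6-31G(d)//B3LYP-D3(BJ)/def2-SVP in the gas phase. Again, the shift: set against B3LYP-D3(BJ)/def2-SVP, B3LYP/6-31G(d)//B3LYP-D3(BJ)/def2-SVP raises the barrier, counted from the reactant at its lowest located minimum, by 5.6 kcal/mol; both barriers are in electronic energy in the gas phase.

Next, go back to the geometry's own level and change only its basis set. You meet a barrier that comes to 25.3 kcal/mol in electronic energy above the reactant at its lowest located minimum at B3LYP-D3(BJ)/def2-TZVP//B3LYP-D3(BJ)/def2-SVP in the gas phase, together with a reaction energy of -29.5 kcal/mol in electronic energy between the reactant and the product, each at its lowest located minimum at B3LYP-D3(BJ)/def2-TZVP//B3LYP-D3(BJ)/def2-SVP in the gas phase. And the shift? Set against B3LYP-D3(BJ)/def2-SVP, B3LYP-D3(BJ)/def2-TZVP//B3LYP-D3(BJ)/def2-SVP raises the barrier, counted from the reactant at its lowest located minimum, by 2.9 kcal/mol; both barriers are in electronic energy in the gas phase.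

One more functional remains, with two basis sets. Its first level gives a barrier that comes to 24.4 kcal/mol in electronic energy above the reactant at its lowest located minimum at M06-2X/6-31G(d)//B3LYP-D3(BJ)/def2-SVP in the gas phase, next to a reaction energy of -42.9 kcal/mol in electronic energy between the reactant and the product, each at its lowest located minimum at M06-2X/6-31G(d)//B3LYP-D3(BJ)/def2-SVP in the gas phase. Write down the shift as well: set against B3LYP-D3(BJ)/def2-SVP, M06-2X/6-31G(d)//B3LYP-D3(BJ)/def2-SVP raises the barrier, counted from the reactant at its lowest located minimum, by 2.0 kcal/mol; both barriers are in electronic energy in the gas phase.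

Its second level gives a barrier that comes to 25.9 kcal/mol in electronic energy above the reactant at its lowest located minimum at M06-2X/6-311+G(d,p)//B3LYP-D3(BJ)/def2-SVP in the gas phase, next to a reaction energy of -38.4 kcal/mol in electronic energy between the reactant and the product, each at its lowest located minimum at M06-2X/6-311+G(d,p)//B3LYP-D3(BJ)/def2-SVP in the gas phase. For the last shift of the class, set against B3LYP-D3(BJ)/def2-SVP, M06-2X/6-311+G(d,p)//B3LYP-D3(BJ)/def2-SVP raises the barrier, counted from the reactant at its lowest located minimum, by 3.5 kcal/mol; both barriers are in electronic energy in the gas phase.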